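Exam question: which of the two orientations of the cycloaddition of `CC(C)/C=[S+]/[O-]` to `C#CCc1cccnc1` has the lower barrier in the calculation, and what tells the two transition states apart?

Start with the atoms as drawn. In `CC(C)/[CH:6]=[S+:8]/[O-:7]`, C6 bears an isopropyl group and one hydrogen, and it is double-bonded to S8, which carries O7. S8 has the formal positive charge and O7 the formal negative one. In `c1cncc(C[C:4]#[CH:2])c1`, C4 and C2 share the triple bond. C4 bears the methylene group that links it to the pyridine ring, and C2 bears one hydrogen and nothing else.

The alkyne can meet the chain of C6, S8 and O7 in two ways. On the substituted carbon at oxygen path, drawn as `CC(C)/[CH:6]=[S+:8]/[O-:7].c1cncc(C[C:4]#[CH:2])c1>>CC(C)[C@@H:6]1[S:8][O:7][C:4](Cc2cccnc2)=[CH:2]1`, C6-C2 forms and O7-C4 forms, giving `CC(C)[C@H]1C=C(Cc2cccnc2)OS1`. On the substituted carbon at carbon path, drawn as `CC(C)/[CH:6]=[S+:8]/[O-:7].c1cncc(C[C:4]#[CH:2])c1>>CC(C)[C@H:6]1[S:8][O:7][CH:2]=[C:4]1Cc1cccnc1`, C6-C4 forms and O7-C2 forms, giving `CC(C)[C@H:6]1[S:8][O:7][CH:2]=[C:4]1Cc1cccnc1`. On both paths C6-S8 drops to a single bond, and C2 and C4 end up joined by a double bond. The isopropyl group and the pyridylmethyl group stand on neighbouring ring carbons only in the product of the substituted carbon at carbon path.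

The forecaster reasoned that the difference would come from the matching of the two ends of the dipole and from the groups on the forming bonds. The forecaster thought that C6 would be the nucleophilic end (probably a mistaken premise, since in a sulfine that end is usually the oxygen), and that the isopropyl group would feed C6 further electron density. On that premise, the forecaster judged that O7 would be the end with the smaller frontier coefficient. The forecaster reasoned that the pyridylmethyl group would push the larger coefficient of the empty orbital onto C2. The best overlap should then come from C6 meeting C2 and O7 meeting C4. The forecaster argued that C6 meeting C4 would bring two sizable groups onto adjacent atoms of the forming bonds. The small oxygen end should tolerate the approach to C4. The forecaster expected that the substituted carbon at oxygen path would have the lower barrier. The forecaster judged that one alkyl-type substituent would polarise the alkyne only weakly, and that this would limit the gap.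

For the energies, the level is ωB97M-V/def2-TZVP//B3LYP-D3(BJ)/def2-SVP in the gas phase and the energies are given in electronic energy, unless something else is named; a barrier is counted from the separated molecules. On the order of the two paths, the blind forecast that the substituted carbon at oxygen path would have the lower barrier holds: the barrier in electronic energy above the separated molecules at ωB97M-V/def2-TZVP//B3LYP-D3(BJ)/def2-SVP in the gas phase on the substituted carbon at oxygen path, 20.1 kcal/mol, is lower than that on the substituted carbon at carbon path, 21.7 kcal/mol. The blind forecast of 2.5 kcal/mol for the gap by which the substituted carbon at oxygen path would lie below the other, both barriers taken in electronic energy above the separated molecules at ωB97M-V/def2-TZVP//B3LYP-D3(BJ)/def2-SVP in the gas phase, came out 0.9 kcal/mol too large, which counts as a hit.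

In the calculation, the substituted carbon at oxygen path is favoured over the substituted carbon at carbon path, of the paths computed, and the barrier in electronic energy above the separated molecules at ωB97M-V/def2-TZVP//B3LYP-D3(BJ)/def2-SVP in the gas phase of the substituted carbon at carbon path lies 1.6 kcal/mol above that of the substituted carbon at oxygen path.

The next question concerns the two transition states, each with the reacting atoms in a ring of five atoms. For what comes now, bond orders are Wiberg bond orders in the IAO basis, at B3LYP-D3(BJ)/def2-SVP. Take the forming bonds of each path in turn. C6-C2 stands at 36% of its change in bond order at the transition state of the substituted carbon at oxygen path, and O7-C4 stands at 23% of its change in bond order. Turning to the other orientation, C6-C4 stands at 33% of its change in bond order at the transition state of the substituted carbon at carbon path, and O7-C2 stands at 29% of its change in bond order. At the transition state of the substituted carbon at carbon path, C6-C4 and O7-C2 are about equally far along.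

Now the two paths side by side. The mean share of their change in bond order that the two forming bonds have made at the transition state of the substituted carbon at oxygen path, 29%, and that at the transition state of the substituted carbon at carbon path, 31%, are about the same. For the balance between the two forming bonds, the synchronicity at the transition state of the substituted carbon at oxygen path, 0.77, is smaller than that at the transition state of the substituted carbon at carbon path, 0.95. On the position along the path, the transition state is early in both paths.

Beyond the saddle points lie the products, and the reaction energy in electronic energy between the separate, relaxed molecules of the two sides at ωB97M-V/def2-TZVP//B3LYP-D3(BJ)/def2-SVP in the gas phase on the substituted carbon at oxygen path, -55.6 kcal/mol, is lower than that on the substituted carbon at carbon path, -53.8 kcal/mol. A second pair of barriers completes the answer: the barrier in electronic energy above the separated molecules at B3LYP-D3(BJ)/def2-SVP in the gas phase on the substituted carbon at oxygen path, 9.7 kcal/mol, and that on the substituted carbon at carbon path, 10.6 kcal/mol, are about the same.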